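In `[CH2:7]=[O+:9][O-:1].CC(=O)N(C)[C:5](C)=[CH2:3]>>CC(=O)N(C)[C@@:5]1(C)[CH2:7][O:9][O:1][CH2:3]1` the bonds to make are C7-C5 and O1-C3, while C7-O9 drops to a single bond and C5-C3 drops to a single bond. As drawn, from left to right, this step is a 1,3-dipolar cycloaddition of a carbonyl oxide to an alkene. On the left stands the carbonyl oxide: C7 is a methylene carbon double-bonded to O9, which carries the formal positive charge, and O9 is bonded to O1, which carries the formal negative charge. Its partner is an alkene with a methylene end, C3, and a substituted end, C5. C5 bears a methyl group and the nitrogen of an amide, and that nitrogen also carries a methyl group and an acetyl group. On the right stands a single molecule, a five-membered ring that runs C5, C7, O9, O1, C3 and back to C5, with the two oxygens as neighbours and neither carrying a formal charge. C5 holds four groups in the product: the methyl group, the amide nitrogen and the ring carbons C7 and C3. C7 and C3 are each a methylene carbon bonded to one ring oxygen, O9 and O1 respectively. The energies are electronic, in the gas phase; one set of geometries, optimised at B3LYP-D3(BJ)/def2-SVP, serves both levels; each reaction energy is taken between the separate, relaxed molecules of the two sides. From B3LYP-D3(BJ)/def2-SVP to ωB97M-V/def2-TZVP this step's reaction energy goes from -62.4 kcal/mol to -66.7 kcal/mol; that is a shift of -4.3 kcal/mol. Among the 241 steps counted for this class, shifts run from -5.1 kcal/mol to -3.0 kcal/mol in eight cases of ten, with a median of -4.2 kcal/mol; among those counted, this step lies inside that span. For a further step in this class, the estimate of the reaction energy at ωB97M-V/def2-TZVP is the value at B3LYP-D3(BJ)/def2-SVP less 4.2 kcal/mol, allowing 1.2 kcal/mol, that span's farthest reach from its median; what the margin covers is the shift's spread among the counted steps, not the error of either level. Worked on this step, -62.4 kcal/mol less 4.2 kcal/mol makes -66.6 kcal/mol; at ωB97M-V/def2-TZVP the calculation gives -66.7 kcal/mol, a gap of 0.1 kcal/mol, inside the margin.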